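Trust only the drawing to begin with: `COC(=O)[C@:1]12C[C@H](C(N)=O)[C@H:2]([CH:4]=[CH:8]1)[O:3][C:9]2=O>>COC(=O)[C:1]1=[CH:8][CH:4]=[CH:2][C@@H](C(N)=O)C1.O=[C:9]=[O:3]`. C1 bears the ester group and is joined to C8, to C9 and to a methylene carbon. C9 is the lactone carbonyl carbon, tied through O3 to C2. C2 carries one hydrogen, and its neighbour on the other side from C4 is the carbon that bears the amide group. C4 and C8 share a double bond, with C4 attached to C2 and C8 attached to C1.

As drawn, from left to right, this step is a retro-Diels-Alder loss of carbon dioxide from the bicyclic adduct of a 2-pyrone and an alkene.

Two bonds break, C1-C9 and C2-O3. As drawn, C1-C8 and C4-C2 each rise to a double bond, C8-C4 drops to a single bond, and O3-C9 rises to a double bond.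

What could be foreseen from this alone? The forecaster reasoned that C2-O3 would run ahead, because O3 already sat next to a carbonyl group that could take up negative character. C1-C9 was thought to be the stiffer bond and to break later. The forecaster pictured a transition state roughly midway, with the carbon-oxygen bond stretched further than the carbon-carbon bond. It concluded that the path would run in one continuous stage, with no intermediate. The forecaster reasoned that well stabilised products should ease the barrier, and that two strong sigma bonds lengthening together should still cost energy.

Those are claims, and each needs testing. The terms of the test come next. The level is B3LYP-D3(BJ)/def2-SVP in the gas phase and the energies are given in electronic energy, unless something else is named; a barrier is counted from the minimum at the reactant end of the path. Charges are IAO charges and bond orders are Wiberg bond orders in the IAO basis.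

How long are C1-C9 and C2-O3 on the climb, and what bond order do they keep? 5% into the stretch of the path in which the bonds change, the electronic energy at B3LYP-D3(BJ)/def2-SVP in the gas phase stands at 8.9 kcal/mol above the minimum at the reactant end of the path; C1-C9 is 1.55 Å long (bond order 0.88), C2-O3 is 1.64 Å long (0.80).

Where does the transition state lie? The transition state lies at 50% of the stretch of the path in which the bonds change. On its position, the blind forecast that the transition state would be central holds: the two breaking bonds have made 54% of their change in bond order at the transition state, on average: by that measure (under 40% early, over 60% late) it is central; where it lies on the way, in per cent of the stretch, is another measure.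

How high is that point? The calculation arrives at a barrier in electronic energy above the minimum at the reactant end of the path at ωB97M-V/def2-TZVP//B3LYP-D3(BJ)/def2-SVP in the gas phase that comes to 36.1 kcal/mol. Beside it stands a barrier in electronic energy above the minimum at the reactant end of the path at B3LYP-D3(BJ)/def2-SVP in the gas phase that comes to 28.9 kcal/mol. The blind forecast of 30.0 kcal/mol for the barrier in electronic energy above the minimum at the reactant end of the path at B3LYP-D3(BJ)/def2-SVP in the gas phase came out 1.1 kcal/mol too high, which counts as a hit.

Do C1-C9 and C2-O3 change in step, or one after the other? C2-O3 is half changed at 38% of the stretch of the path in which the bonds change, and C1-C9 is half changed at 57% of that stretch. For the sequence of the two bonds, the blind forecast that C2-O3 would change before C1-C9 along the path holds: along the path C1-C9 lags behind C2-O3. The forecast that the path would run in one stage holds: the path has a single stage.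

What is left of C1-C9 and C2-O3 further along? 96% into the stretch of the path in which the bonds change, the electronic energy at B3LYP-D3(BJ)/def2-SVP in the gas phase stands at 8.3 kcal/mol above the minimum at the reactant end of the path; C1-C9 is 2.38 Å long (bond order 0.08), C2-O3 is 2.41 Å long (0.03).

How far remains? At 96% of that stretch the path is not yet at its end: the energy there lies 21.9 kcal/mol above the minimum at the product end of the path. The calculation closes on a reaction energy in electronic energy between the minima at the two ends of the path at B3LYP-D3(BJ)/def2-SVP in the gas phase that comes to -13.6 kcal/mol.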